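Start with the bonds to be made and the double bonds to be given up, all labelled in the drawing: `C/[N:1]=[N+:3](\C)[N-:4]C(=O)C(F)(F)F.C[C:5](CC#N)=[CH2:9]>>C[N:1]1[N:3](C)[N:4](C(=O)C(F)(F)F)[C@@:5](C)(CC#N)[CH2:9]1`. N1-C9 forms, and N4-C5 forms in the same step. N1-N3 drops to a single bond, and C9-C5 drops to a single bond.

Look at the left-hand molecule. It is a chain of three nitrogens, N1, N3 and N4, and each one carries a substituent: a methyl group on N1, a methyl group on N3 and a trifluoroacetyl group on N4. As drawn, N1 is double-bonded to N3, N3 bears the formal plus charge and N4 the formal minus charge. The two ends of the chain are N1 and N4, and these are the atoms that take on new partners. N3 takes no new bond and stays in the middle with its methyl group.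

The other molecule is an alkene with a methylene end, C9, and an end with no hydrogen, C5, which carries a methyl group and a cyanomethyl side chain. The labels pair the ends in one way: N1, with its methyl group, goes to the methylene carbon C9, and N4, with its acyl group, goes to C5.

Three atoms of one molecule and two of the other close up into a saturated ring of five atoms, three nitrogens in a row and two carbons. In the product every ring bond is single and no formal charges remain. C5 is now a stereocentre, with four different groups: N4, C9, the methyl group and the cyanomethyl side chain. The transition state of this step is exo. How high is the barrier to reach it?

Each number in a solvent rests on single points at the gas-phase geometries, in electronic energy at B3LYP-D3(BJ)/def2-SVP, and is set against the gas phase; the barrier is counted from the complex of the two partners; up to 0.5 kcal/mol counts as about the same. The calculation gives a barrier of 11.8 kcal/mol in the gas phase. With the conductor-like model, acetonitrile raises the barrier by 1.4 kcal/mol; toluene raises it by 0.8 kcal/mol. The cyano group at the end of the side chain on C5 keeps its connections through the step. With SMD, acetonitrile raises the barrier by 1.4 kcal/mol; toluene raises it by 0.1 kcal/mol: the second counts as about the same as in the gas phase. The trifluoroacetyl group on N4 keeps its connections as well. Between the conductor-like model and SMD the barrier differs most for toluene: by 0.7 kcal/mol, SMD's being the lower. By charge is meant the IAO charge. The labelled atoms are N1, N3 and N4 of the nitrogen chain and C5 and C9 of the alkene: N1-C9 forms, N4-C5 forms, N1-N3 drops to a single bond and C9-C5 drops to a single bond. At the transition state the labelled atoms bear 0.17 e less charge, signs aside, than at the reactant end of the path. Take 100 steps computed alike whose labelled atoms bear over 0.10 e less charge, signs aside, at the transition state: acetonitrile in the conductor-like model lowers the barrier in 31 of them, leaves it about the same in 35 and raises it in 34; this step is among the 34 with the higher barrier; in SMD acetonitrile raises this step's barrier.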